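`Cl[c:3]1o[cH:6][cH:9][cH:7]1.c1coc(C[CH:4]=[O:1])c1`

The ring in which the bonds change has six atoms: C3, C7, C9 and C6 from `Clc1ccco1`, with C4 and O1 from `O=CCc1ccco1`. As drawn, with labels on the reacting atoms, the step is `Cl[c:3]1o[cH:6][cH:9][cH:7]1.c1coc(C[CH:4]=[O:1])c1>>Cl[C@@:3]12O[C@@H:6]([CH:9]=[CH:7]1)[O:1][C@H:4]2Cc1ccco1`.

C3 carries the chlorine, and the ring oxygen lies between C3 and C6. C4 is the aldehyde carbon and O1 its oxygen, and a methylene joins C4 to a furan ring that carries no reacting atom. In the product the ring oxygen bridges C3 and C6.

Two bonds form: C3-C4 and C6-O1. C3-C7, C9-C6 and C4-O1 each drop to a single bond, and C7-C9 rises to a double bond. The transition state is endo.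

As drawn, from left to right, this step is a hetero-Diels-Alder reaction of a diene with a heterodienophile.

One saddle point can be quoted with several numbers as its barrier. How high does it stand? From where is that height counted? How far does it move when the structures stay as they are and the method changes?

Take the height first. The setting, unless another is named: electronic energy, ωB97M-V/def2-TZVP//B3LYP-D3(BJ)/def2-SVP, the gas phase, with a barrier measured from the separated molecules. The saddle point of this step has a barrier that comes to 21.4 kcal/mol in electronic energy above the separated molecules at ωB97M-V/def2-TZVP//B3LYP-D3(BJ)/def2-SVP in the gas phase.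

Now the starting point of the count. The two partners also form a complex, and that complex is the minimum at the reactant end of the path. Taken from there, the step has a barrier that comes to 27.0 kcal/mol in electronic energy above the complex of the two partners at ωB97M-V/def2-TZVP//B3LYP-D3(BJ)/def2-SVP in the gas phase.

How far apart do the two zeros lie? Counted from the complex of the two partners the barrier in electronic energy at B3LYP-D3(BJ)/def2-SVP in the gas phase is 7.5 kcal/mol higher than counted from the separated molecules. One caution: in a basis of this size each partner borrows the other's basis functions once the two are close, which lowers the complex and the transition state by a few kcal/mol against the separated molecules (basis-set superposition).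

What remains is the method. What does each one give for the same structures? One set of structures, the saddle point and the minima on both sides as optimised at B3LYP-D3(BJ)/def2-SVP, gives a barrier in electronic energy above the separated molecules in the gas phase of 19.7 kcal/mol at B3LYP-D3(BJ)/def2-SVP, 18.6 kcal/mol at B3LYP-D3(BJ)/6-31G(d), 19.6 kcal/mol at PBE0-D3(BJ)/def2-TZVP, 22.6 kcal/mol at ωB97X-D/6-311+G(d,p) and 21.4 kcal/mol at ωB97M-V/def2-TZVP.

Two of these values can be set beside the value from the geometry's own method. In electronic energy in the gas phase, the change from B3LYP-D3(BJ)/def2-SVP to PBE0-D3(BJ)/def2-TZVP//B3LYP-D3(BJ)/def2-SVP moves the barrier, counted from the separated molecules, by 0.1 kcal/mol: the two values count as about the same. Next, in electronic energy in the gas phase, the change from B3LYP-D3(BJ)/def2-SVP to ωB97X-D/6-311+G(d,p)//B3LYP-D3(BJ)/def2-SVP raises the barrier, counted from the separated molecules, by 2.9 kcal/mol.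

Where does the step lead? The path ends at the bridged product `Cl[C@@]12C=C[C@@H](O[C@H]1Cc1ccco1)O2`.

The step has a reaction energy of 2.7 kcal/mol in electronic energy between the minima at the two ends of the path at ωB97M-V/def2-TZVP//B3LYP-D3(BJ)/def2-SVP in the gas phase.

The path shows a reaction energy of 9.1 kcal/mol in electronic energy between the minima at the two ends of the path at B3LYP-D3(BJ)/def2-SVP in the gas phase.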